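Start with the groups on the reacting atoms. The diene `[CH2:4]=[CH:3]/[CH:2]=[CH:1]/C` carries a methyl group on C1 and nothing but hydrogens on C4. The partner `[CH2:9]=[C:6](Br)C=O` has a bromine and an aldehyde group on C6, while C9 is a plain methylene end. In the product `C[C@H:1]1[CH:2]=[CH:3][CH2:4][C@:6](Br)(C=O)[CH2:9]1` the new bonds C4-C6 and C1-C9 close a six-membered ring. C3-C2 rises to a double bond inside that ring, while C1-C2, C3-C4 and C6-C9 drop from double to single bonds. The path followed is the exo one, with the aldehyde carbonyl s-cis to the C6-C9 double bond.

The forecaster reasoned that the methyl group would make the diene a better donor. It reasoned that bromine and aldehyde both pull electron density from the alkene, so the pairing should react readily. The forecaster thought that the exo, s-cis arrangement would add something to the activation. For the reaction energy it expected a strong release from trading two pi bonds for two sigma bonds, and it expected the quaternary carbon to temper that gain.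

A word on bookkeeping comes next: energies are given in electronic energy at ωB97M-V/def2-TZVP//B3LYP-D3(BJ)/def2-SVP in the gas phase, unless something else is named, and a barrier is counted from the separated molecules. For this saddle point the calculation gives a 16.6 kcal/mol barrier in electronic energy above the separated molecules at ωB97M-V/def2-TZVP//B3LYP-D3(BJ)/def2-SVP in the gas phase. The blind forecast of 18.0 kcal/mol for the barrier in electronic energy above the separated molecules at ωB97M-V/def2-TZVP//B3LYP-D3(BJ)/def2-SVP in the gas phase was 1.4 kcal/mol too high, which counts as a hit. The product side comes out with a -47.7 kcal/mol reaction energy in electronic energy between the separate, relaxed molecules of the two sides at ωB97M-V/def2-TZVP//B3LYP-D3(BJ)/def2-SVP in the gas phase. On that quantity, the blind forecast of -37.0 kcal/mol for the reaction energy in electronic energy between the separate, relaxed molecules of the two sides at ωB97M-V/def2-TZVP//B3LYP-D3(BJ)/def2-SVP in the gas phase was 10.7 kcal/mol too high.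

That barrier is only one of several honest ways to quote the same saddle point. Walking through the kinds of energy, going from electronic energy to electronic energy with zero-point energy at B3LYP-D3(BJ)/def2-SVP in the gas phase raises the barrier, counted from the separated molecules, by 1.9 kcal/mol. For the next kind, going from electronic energy to enthalpy at B3LYP-D3(BJ)/def2-SVP in the gas phase raises the barrier, counted from the separated molecules, by 1.1 kcal/mol. The free energy is a different matter, and the result is a 31.7 kcal/mol barrier in free energy (harmonic, 1 atm) above the separated molecules at ωB97M-V/def2-TZVP//B3LYP-D3(BJ)/def2-SVP in the gas phase. With the low modes treated after Grimme one finds a 32.3 kcal/mol barrier in free energy (low modes after Grimme, 1 atm) above the separated molecules at ωB97M-V/def2-TZVP//B3LYP-D3(BJ)/def2-SVP in the gas phase. The standard state of a free energy names the agreed concentration or pressure at which every species is counted, and for dissolved species that convention is one mole per litre. At that standard state the harmonic value is a 29.8 kcal/mol barrier in free energy (harmonic, 1 M) above the separated molecules at ωB97M-V/def2-TZVP//B3LYP-D3(BJ)/def2-SVP in the gas phase.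

The other choice is where the count starts. The two partners can form a complex on the way in, and from there the calculation finds a 17.7 kcal/mol barrier in electronic energy above the complex of the two partners at ωB97M-V/def2-TZVP//B3LYP-D3(BJ)/def2-SVP in the gas phase. In free energy the same starting point gives a 21.9 kcal/mol barrier in free energy (harmonic, 1 atm) above the complex of the two partners at ωB97M-V/def2-TZVP//B3LYP-D3(BJ)/def2-SVP in the gas phase. At the level of the geometries, counted from the complex of the two partners the barrier in electronic energy at B3LYP-D3(BJ)/def2-SVP in the gas phase is 3.2 kcal/mol higher than counted from the separated molecules. The depth of the complex is no sharp number here: in a double-zeta basis close partners borrow each other's basis functions, and that lowers both the complex and the transition state by a few kcal/mol against the separated molecules.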